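The reaction is drawn as `CC(C)(C)c1ccc(-[c:9]2[n:4][s:5][c:8](=O)[o:6]2)cc1>>CC(C)(C)c1ccc([C:9]#[N+:4][S-:5])cc1.O=[C:8]=[O:6]`, and on its left side C9 carries a benzene ring with a tert-butyl group para to the point of attachment. The step drawn here, read from left to right, is a loss of carbon dioxide from a 1,3,4-oxathiazol-2-one to a nitrile sulfide. C9 is also bonded to N4 and to O6, and it bears no hydrogen. The heterocycle is five-membered and runs C9, N4, S5, C8, O6 and back to C9, so it holds one nitrogen, one sulfur, one ring oxygen and two carbons. C8 stands between S5 and O6 and carries an exocyclic carbonyl oxygen, which has no label and is bonded to no other atom. S5 has two neighbours, N4 and C8, and no substituent of its own. N4 likewise has no substituent, its two neighbours being C9 and S5. O6 links C8 to C9. The reactant as drawn has no formal charge on any atom. Outside the heterocycle stand the carbonyl oxygen and the aryl group, and neither the benzene ring nor the tert-butyl group holds a bond that changes.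

Two bonds break: C9-O6 and S5-C8. These two ring bonds share no atom, so the heterocycle separates into two fragments. One fragment holds C9, N4 and S5 with the aryl group, and the other holds C8, O6 and the carbonyl oxygen. No bond forms between atoms that are unbonded in the reactant. C9-N4 rises to a triple bond, and C8-O6 rises to a double bond. In the nitrile sulfide, the aryl group is the one substituent on C9, N4 bears a positive formal charge, and the terminal S5 bears a negative formal charge. In carbon dioxide, C8 bears two double-bonded oxygens.

Counted from the reactant at its lowest located minimum; in this class one molecule passes through the saddle point; all at B3LYP-D3(BJ)/def2-SVP, geometries and harmonic frequencies too, as an ideal gas at 298.15 K and 1 atm. Added here are the changes in zero-point energy and thermal enthalpy and the entropy term, which is minus the temperature times the change in entropy. This reaction's barrier: 33.5 kcal/mol in electronic energy, 29.8 kcal/mol in free energy; the correction is -3.7 kcal/mol. By itself the entropy term is -2.2 kcal/mol: on one molecule's way to the saddle point, translation and nearly all rotation stay as they were. Four in five of 197 counted reactions of the class show a correction from -4.0 kcal/mol to -2.9 kcal/mol, median -3.4 kcal/mol; here it lies inside that range. Among these reactions a correction of -3.4 kcal/mol brought the electronic barrier to the one in free energy, within a margin of 0.6 kcal/mol, in at least four cases in five. Here: 33.5 kcal/mol less 3.4 kcal/mol leaves 30.1 kcal/mol, against 29.8 kcal/mol computed: 0.3 kcal/mol apart, inside the margin. On the same geometries the more reliable ωB97M-V/def2-TZVP gives this step an electronic barrier of 41.0 kcal/mol.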